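Let us begin at the reactant end of the path, with the two partners on your page and every bond as drawn. Here is the reaction: `C[N+:7](=[CH2:6])[N-:5]C(=O)C(F)(F)F.COC(=O)OC[C:3]#[CH:9]>>COC(=O)OC[C:3]1=[CH:9][N:5](C(=O)C(F)(F)F)[N:7](C)[CH2:6]1`. As drawn, from left to right, this step is a 1,3-dipolar cycloaddition of an azomethine imine to an alkyne.

Take the left partner, `[CH2:6]=[N+:7](C)[N-:5]C(=O)C(F)(F)F`, atom by atom. N7 carries a methyl group and a positive formal charge, and it is double-bonded to C6, a methylene end. N5 is single-bonded to N7, carries a negative formal charge and bears the trifluoroacetyl group, a carbonyl carbon joined to a carbon with three fluorine atoms. Now look at the right partner, `[CH:9]#[C:3]COC(=O)OC`. C9 is the terminal alkyne carbon and bears one hydrogen. C3 is triple-bonded to C9 and carries a methylene group that leads through oxygen to the methyl carbonate.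

Compare the two sides of the reaction and you can read off the changes for yourself. Two bonds form: C6-C3 joins the methylene end to the inner alkyne carbon, and N5-C9 joins the nitrogen bearing the trifluoroacetyl group to the alkyne carbon bearing the hydrogen. C6-N7 drops to a single bond. C3-C9 is drawn triple on the left and double on the right. The product as drawn, `COC(=O)OC[C:3]1=[CH:9][N:5](C(=O)C(F)(F)F)[N:7](C)[CH2:6]1`, holds a five-membered ring with two adjacent nitrogens. N7 keeps its methyl group, N5 keeps its trifluoroacetyl group, and the side chain stays on C3.

Now we walk along the path from this reactant end, taking each open question as we reach it. A word on the conventions: here the level is B3LYP-D3(BJ)/def2-SVP in the gas phase, energies are told in electronic energy and a barrier is measured from the complex of the two partners, save where something else is named. Also, by bond order is meant the Wiberg bond order in the IAO basis, by charge the IAO charge.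

Where does the transition state lie? 35% of the stretch of the path in which the bonds change lies before the transition state. Fix your eye on C6 and C3, and on N5 and C9. 35% of the way along the stretch of the path in which the bonds change, the electronic energy at B3LYP-D3(BJ)/def2-SVP in the gas phase lies 12.5 kcal/mol above the complex of the two partners; C6-C3 measures 2.19 Å (bond order 0.32), N5-C9 measures 2.29 Å (0.25).

How high is the climb? In the calculation the step faces a barrier that comes to 12.5 kcal/mol above the complex of the two partners, in electronic energy at B3LYP-D3(BJ)/def2-SVP in the gas phase. Beside it stands a barrier that comes to 16.0 kcal/mol above the complex of the two partners, in electronic energy at ωB97M-V/def2-TZVP//B3LYP-D3(BJ)/def2-SVP in the gas phase.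

How far have the bond changes come at the transition state? Judged by how far the bond changes have come at the transition state, 27% on average (under 40% early, over 60% late), the transition state is early; the per cent of the stretch says where it lies on the way, which is another measure. As for its form, the path runs in one stage.

Stay with C6-C3 and N5-C9. 99% of the way along the stretch of the path in which the bonds change, the electronic energy at B3LYP-D3(BJ)/def2-SVP in the gas phase lies 36.1 kcal/mol below the complex of the two partners; C6-C3 measures 1.53 Å (bond order 0.97), N5-C9 measures 1.54 Å (0.99). At 99% of that stretch the path is not yet at its end: the energy there lies 19.1 kcal/mol above the minimum at the product end of the path. The step carries a -55.2 kcal/mol reaction energy between the minima at the two ends of the path, in electronic energy at B3LYP-D3(BJ)/def2-SVP in the gas phase.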